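`C[C@@H:2]1[CH2:7][C:4](c2ccccc2F)=[N:9]1`

The bonds to make and break sit among C2, C7, C4 and N9, the four labelled atoms of this reaction: `C[C@@H:2]1[CH2:7][C:4](c2ccccc2F)=[N:9]1>>C/[CH:2]=[N:9]/[C:4](c1ccccc1F)=[CH2:7]`. As drawn, from left to right, this step is a four-electron ring opening of a 1-azetine.

As a synthetic chemist I start with the bookkeeping, atom by atom. On the left stands a four-membered ring built from exactly those atoms, running C2, C7, C4, N9 and back to C2. Its one double bond is C4-N9. C2 is a saturated carbon bearing a methyl group and one hydrogen, and it is the one stereocentre in the drawing. C7 is a plain methylene carbon with two hydrogens, and it stands between C2 and C4. C4 bears no hydrogen. It carries a phenyl ring with a fluorine at the ortho position, so the fluorine sits on the ring carbon next to the one attached to C4. N9 has no substituent beyond its two ring neighbours.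

Now the changes. One bond of the ring has to go: C7-C2 breaks. Nothing new forms between atoms that were apart, and the remaining work is a shift of double bonds along the chain that is left. C4-N9 drops to a single bond. N9-C2 rises to a double bond. C7-C4 rises to a double bond.

On the right the same four atoms make an open chain, C2, N9, C4, C7, with two double bonds joined through the single bond N9-C4. C2 keeps its methyl group and its hydrogen, and it is now a doubly bonded carbon, so the stereocentre is gone from the drawing. C7 has become a methylene end. C4 keeps the fluorophenyl group and now sits at the inner carbon of the carbon-carbon double bond, bonded to N9. Every hydrogen stays on the carbon that carried it on the left, and the substituents stay where they were.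

How far along the path from the ring to the chain does the saddle point lie?

How far a bond has come means the share that it has made of its change in Wiberg bond order between the path's two ends; energies are electronic, at B3LYP-D3(BJ)/def2-SVP, in the gas phase, counted from the minimum at the reactant end of the path. 32.8 kcal/mol is the barrier, -3.8 kcal/mol the reaction energy. At the saddle point C7-C2 measures 2.11 Å (bond order 0.57). 45%: so far the breaking bond has come at the saddle point; over 284 steps of the class, computed alike, the median is 46%, and the middle eight tenths run from 44% to 50%: this step lies at the lower edge of that span, within a point of its end. These steps split at their median reaction energy, -6.2 kcal/mol: the more downhill half has its saddle points at a median of 45%, the other half at 47%: in this class the bonds have come less far at the saddle points of the more downhill steps; this step is of the less downhill half. The 87 classes computed alike, cut in three by their median reaction energies: in the most downhill third (-107.9 kcal/mol to -31.5 kcal/mol) the classes' saddle points lie at a median of 27%, in the middle third at 39%, in the third at the uphill end (-9.5 kcal/mol to +39.7 kcal/mol) at 51%; this step's class, at -6.2 kcal/mol, is of the last third; for related steps textbooks know this direction, the more downhill the earlier the saddle point, as the Hammond postulate. A next step of this step's class has 4 points to allow for around the class's median: eight of ten or more of its steps keep within that; less far the more downhill that next step is.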